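In the reaction `C=C/[CH:9]=[C:5](c1ncco1)\[CH:6]=[CH:2]/[CH3:7]>>C=C[CH2:9]/[C:5](c1ncco1)=[CH:6]\[CH:2]=[CH2:7]`, the atom C9 carries a vinyl group, its neighbour C5 carries a five-membered ring with one nitrogen and one oxygen, and C7 at the other end of the chain is a methyl carbon. C6 and C2 each bear one hydrogen and link C5 to C7, so the five carbons C7, C2, C6, C5 and C9 form an unbroken chain. H7 is one of the three hydrogens on C7. As drawn, H7-C7 breaks and H7-C9 forms. Along the chain, C7-C2 rises to a double bond, C2-C6 drops to a single bond, C6-C5 rises to a double bond and C5-C9 drops to a single bond. The product has a methylene end at C7, and C9 holds two hydrogens between the vinyl group and C5. The ring on C5 stays as drawn on both sides.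

As drawn, from left to right, this step is a [1,5]-sigmatropic hydrogen shift.

The saddle point and the minima on both sides were optimised at B3LYP-D3(BJ)/def2-SVP in the gas phase; every other level is a single point on those geometries. How high is the barrier of this hydrogen shift? What does each single point give on the same structures, and how far does each result lie from the one at the geometry's own level? Which reaction energy goes with each level?

Here the level is B3LYP-D3(BJ)/def2-SVP in the gas phase, energies are told in electronic energy and a barrier is measured from the reactant at its lowest located minimum, save where something else is named. At the geometry's own level, the shift of H7 from C7 to C9 has a barrier that comes to 37.5 kcal/mol above the reactant at its lowest located minimum, in electronic energy at B3LYP-D3(BJ)/def2-SVP in the gas phase. One single point keeps the basis set of the geometry and returns a barrier that comes to 39.1 kcal/mol above the reactant at its lowest located minimum, in electronic energy at B3LYP/def2-SVP//B3LYP-D3(BJ)/def2-SVP in the gas phase. Another keeps the functional of the geometry, changes the basis set and returns a barrier that comes to 39.0 kcal/mol above the reactant at its lowest located minimum, in electronic energy at B3LYP-D3(BJ)/def2-TZVP//B3LYP-D3(BJ)/def2-SVP in the gas phase. A third changes functional and basis set alike, and the calculation gives a barrier that comes to 41.2 kcal/mol above the reactant at its lowest located minimum, in electronic energy at ωB97M-V/def2-TZVP//B3LYP-D3(BJ)/def2-SVP in the gas phase.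

Now the two ends of the path. The geometry's own level places between them a 3.4 kcal/mol reaction energy between the reactant and the product, each at its lowest located minimum, in electronic energy at B3LYP-D3(BJ)/def2-SVP in the gas phase. The single point on the same basis set returns a 3.5 kcal/mol reaction energy between the reactant and the product, each at its lowest located minimum, in electronic energy at B3LYP/def2-SVP//B3LYP-D3(BJ)/def2-SVP in the gas phase. The single point with the other basis set gives a 3.1 kcal/mol reaction energy between the reactant and the product, each at its lowest located minimum, in electronic energy at B3LYP-D3(BJ)/def2-TZVP//B3LYP-D3(BJ)/def2-SVP in the gas phase. The last of the three gives a 2.4 kcal/mol reaction energy between the reactant and the product, each at its lowest located minimum, in electronic energy at ωB97M-V/def2-TZVP//B3LYP-D3(BJ)/def2-SVP in the gas phase.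

What remains is the distance of each barrier from the geometry's own level, taken in the same order. For the single point on the same basis set, set against B3LYP-D3(BJ)/def2-SVP, B3LYP/def2-SVP//B3LYP-D3(BJ)/def2-SVP raises the barrier, counted from the reactant at its lowest located minimum, by 1.6 kcal/mol; both barriers are in electronic energy in the gas phase. For the single point with the other basis set, set against B3LYP-D3(BJ)/def2-SVP, B3LYP-D3(BJ)/def2-TZVP//B3LYP-D3(BJ)/def2-SVP raises the barrier, counted from the reactant at its lowest located minimum, by 1.5 kcal/mol; both barriers are in electronic energy in the gas phase. For the level that changes both, set against B3LYP-D3(BJ)/def2-SVP, ωB97M-V/def2-TZVP//B3LYP-D3(BJ)/def2-SVP raises the barrier, counted from the reactant at its lowest located minimum, by 3.7 kcal/mol; both barriers are in electronic energy in the gas phase.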